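Look at the two molecules as drawn before you think about energies: `C1C[C:9](=[CH2:6])[C:5]1=[CH2:4]` and `FC(F)[CH:1]=[O:3]`. What sits on the atoms that will react? In the hydrocarbon, C4 and C6 are methylene ends, each with two hydrogens beside its double bond. C4 is joined to C5, C6 is joined to C9, and C5 and C9 are bonded to each other inside a four-membered ring. The other two ring atoms are plain methylene carbons, one on C5 and one on C9. And the second molecule? There C1 is double-bonded to O3, and C1 carries one hydrogen and the difluoromethyl group.

Now put the two together: `C1C[C:9](=[CH2:6])[C:5]1=[CH2:4].FC(F)[CH:1]=[O:3]>>FC(F)[C@@H:1]1[CH2:4][C:5]2=[C:9](CC2)[CH2:6][O:3]1`. Which bonds must change? Two bonds form, C4-C1 and C6-O3. C5-C9 gains double-bond character, C4-C5 and C9-C6 each drop to a single bond, and C1-O3 drops to a single bond. What do you get from that? The new bonds close a six-membered ring holding O3, fused to the four-membered ring at C5 and C9, and the product is `FC(F)[C@@H]1CC2=C(CC2)CO1`.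

Where, then, is the fork? The bonds are the same on both paths, and the product side is the same. The paths go by two names, endo and exo, and the reference group for those names is the difluoromethyl group.

What would you expect from the structures alone? The forecaster reasoned that a saturated difluoromethyl group had no pi system to reward the endo shape. The forecaster thought that weak contacts between this group and the diene would weigh against its push on the ring methylenes. The forecaster expected that this push would weigh slightly heavier, and that the exo path would have the lower barrier.

Unless something else is named, an energy here is an electronic energy at ωB97M-V/def2-TZVP on geometries from B3LYP-D3(BJ)/def2-SVP in the gas phase and a barrier is counted from the separated molecules. As for the two barriers, the blind forecast that the exo path would have the lower barrier does not hold: the barrier in electronic energy above the separated molecules at ωB97M-V/def2-TZVP//B3LYP-D3(BJ)/def2-SVP in the gas phase on the exo path, 18.9 kcal/mol, and that on the endo path, 18.6 kcal/mol, are about the same.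

Now follow each path to its transition state, where the reacting atoms form a ring of six atoms. One convention for what comes next: by bond order is meant the Wiberg bond order in the IAO basis, by charge the IAO charge, at B3LYP-D3(BJ)/def2-SVP. Start with the endo path, where the calculation has 1.95 Å for C4-C1 and 2.15 Å for C6-O3 at the endo transition state. How far has each forming bond come on this path? C4-C1 is further along than C6-O3 at the endo transition state. Turn to the exo path, where the optimised structure has 2.04 Å for C4-C1 and 2.06 Å for C6-O3 at the exo transition state. Where do the two saddle points stand along their paths? The transition state is central in both paths.

How far apart are the two barriers? The barrier in electronic energy above the separated molecules at ωB97M-V/def2-TZVP//B3LYP-D3(BJ)/def2-SVP in the gas phase of the endo path and that of the exo path lie 0.3 kcal/mol apart, which counts as about the same. And the verdict between the paths? The endo path and the exo path lie too close to name a winner.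

What sets the two transition states apart, then? You can see it in the forming bonds, one at a time. Take the carbon-carbon bond: C4-C1 at the endo transition state, 1.95 Å, is shorter than that bond at the exo transition state, 2.04 Å. Now the carbon-oxygen bond: C6-O3 at the endo transition state, 2.15 Å, is longer than that bond at the exo transition state, 2.06 Å. And the charges on the reacting atoms? The two paths are about the same in the charge on C4, the charge on C6, the charge on C1 and the charge on O3, all at the transition state.

What about the end of the road? The product side is one and the same structure on both paths, and the reaction energy in electronic energy between the separate, relaxed molecules of the two sides at ωB97M-V/def2-TZVP//B3LYP-D3(BJ)/def2-SVP in the gas phase on the exo path, -30.3 kcal/mol, and that on the endo path, -30.3 kcal/mol, are about the same. One question remains for you: what do the barriers look like with the method behind the geometries? The barrier in electronic energy above the separated molecules at B3LYP-D3(BJ)/def2-SVP in the gas phase on the exo path, 12.1 kcal/mol, and that on the endo path, 12.5 kcal/mol, are about the same.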